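Let us start with the drawing and read off what sits around the reacting atoms: `N#Cc1cccc([N:7]2[CH2:9][C:5]2(C#N)C#N)c1>>N#Cc1cccc([N+:7](=[CH2:9])[C-:5](C#N)C#N)c1`. On the left you have a three-membered ring of N7, C5 and C9. C5 carries two cyano groups. C9 is a methylene with two hydrogens and no other group. N7 carries a benzene ring, and that ring has a third cyano group meta to the nitrogen. On the right the ring is gone. As drawn, from left to right, this step is a ring opening of an aziridine to an azomethine ylide.

Which bonds have to change? One bond breaks: C5-C9, the bond between the two ring carbons. Look at what stays. C5 and C9 are both bound to N7 on the left, and on the right they are still both bound to N7, though no longer to each other. N7-C9 gains double-bond character. N7 now has a formal positive charge and C5 a formal negative one, so the carbon with the two cyano groups is the one that bears the minus sign as drawn.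

That leaves you with questions for the saddle point. Begin with the breaking bond: how long is it there? The path starts with C5-C9 at 1.52 Å at the reactant end of the path and passes through C5-C9 at 2.02 Å at the transition state.

Length is one measure. Now for the electrons: the bond orders are of Wiberg's kind, in the IAO basis and the charges are IAO charges, at B3LYP-D3(BJ)/def2-SVP. How far has each bond come? The optimised structure has a bond order of 0.51 for C5-C9 at the transition state beside a bond order of 1.23 for N7-C9. C5-C9 stands at 58% of its change in bond order.

Does negative charge gather on C5 on the way to the saddle point? The calculation takes you from C5 with a charge of 0.05 e at the reactant end of the path to C5 with a charge of -0.03 e at the transition state. At the methylene end, the same two points give C9 with a charge of -0.12 e at the reactant end of the path and C9 with a charge of -0.10 e at the transition state.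

Where between the two ends of the path does this structure lie? The saddle point is central, and the path has a single stage.

Now you can ask about energy, and for that you need the convention: unless something else is named, an energy here is a free energy (low modes after Grimme, 1 M) at B3LYP-D3(BJ)/def2-TZVP on geometries from B3LYP-D3(BJ)/def2-SVP in the gas phase, and a barrier is counted from the reactant at its lowest located minimum. How high is the climb? For this step the calculation arrives at a barrier in free energy (low modes after Grimme, 1 M) above the reactant at its lowest located minimum at B3LYP-D3(BJ)/def2-TZVP//B3LYP-D3(BJ)/def2-SVP in the gas phase that comes to 24.2 kcal/mol. And where does the step end? Between the two sides you have a reaction energy of -0.8 kcal/mol in free energy (low modes after Grimme, 1 M) between the separate, relaxed molecules of the two sides at B3LYP-D3(BJ)/def2-TZVP//B3LYP-D3(BJ)/def2-SVP in the gas phase. On the same geometries the more reliable ωB97M-V/def2-TZVP puts this step's barrier 7.6 kcal/mol higher than B3LYP-D3(BJ)/def2-TZVP does. For steps of this kind ωB97M-V/def2-TZVP puts the reaction energy about 9 kcal/mol higher than B3LYP-D3(BJ)/def2-TZVP does, which would make it about +8 kcal/mol in free energy for this step. In free energy the step is therefore uphill, not downhill.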